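How high is the barrier of this step, and how far does the number shift from one setting to another?

The ring in which the bonds change belongs to the saddle point, and the reaction as drawn lets you trace it: `CO[B:4](OC)[CH2:6]/[CH:3]=[CH:1]/Cl.C=C[CH:9]=[O:5]>>C=C[C@@H:9]([C@H:1](Cl)[CH:3]=[CH2:6])[O:5][B:4](OC)OC`. Take the left side atom by atom. In the boron compound, B4 carries two methoxy groups and the methylene carbon C6. C6 is joined to C3, C3 is double-bonded to C1, and C1 carries the chlorine. The aldehyde has C9 double-bonded to O5, and C9 also carries a vinyl group. On the right stands one molecule that holds all of these atoms.

Now walk round: from C1 to C3 to C6 to B4 to O5 to C9, and back to C1. Four of these atoms come from the boron compound, and two come from the aldehyde. The two gaps in the walk, C9 to C1 and O5 to B4, are where new bonds are needed. These six atoms make up the ring of the transition state, and its shape is a chair.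

Go round the bonds in turn. C1-C9 forms at the carbon that bears chlorine. B4-O5 forms as well, and C6-B4 breaks, which passes boron from carbon to oxygen. C1-C3 drops to a single bond, while C3-C6 rises to a double bond, and this gives a vinyl group with C6 at its end. O5-C9 drops to a single bond.

Now read the right side. C9 carries its original vinyl group, O5 and C1, and C1 carries the chlorine and C3. Boron carries three oxygen atoms: those of the two methoxy groups, and O5.

No structure was relaxed in a solvent: each number there rests on single points at the gas-phase geometries and is set against the gas phase; energies are electronic, at B3LYP-D3(BJ)/def2-SVP, the barrier counted from the complex of the two partners; 0.5 kcal/mol or less counts as about the same. This step comes out with a barrier of 9.9 kcal/mol in the gas phase. C9 carries its vinyl group on both sides of the arrow. For acetonitrile, the conductor-like model raises the barrier by 0.1 kcal/mol; SMD raises it by 0.1 kcal/mol: both count as about the same as in the gas phase. C1 carries its chlorine on both sides of the arrow. For toluene, the conductor-like model raises the barrier by 0.1 kcal/mol; SMD raises it by 0.3 kcal/mol: both count as about the same as in the gas phase. Both methoxy groups stay on B4 on both sides of the arrow. In the conductor-like model the barrier comes out about the same in acetonitrile and in toluene: 0.0 kcal/mol apart. C1 and C9 are both drawn as stereocentres in the product. The charges are IAO charges. The labelled atoms are C1, C3, C6, B4, O5 and C9 of the drawn reaction: at them C1-C9 and B4-O5 form, C6-B4 breaks, C3-C6 rises to a double bond, and C1-C3 and O5-C9 drop to single bonds. The labelled atoms bear 0.23 e less charge, whatever its sign, at the transition state than at the reactant end of the path. Take 100 steps computed alike whose labelled atoms bear over 0.10 e less charge, signs aside, at the transition state: acetonitrile in the conductor-like model lowers the barrier in 31 of them, leaves it about the same in 37 and raises it in 32; this step is among the 37 with about the same barrier; in SMD acetonitrile leaves this step's barrier about the same.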